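The forecaster's first thought, on seeing `C[CH:8]([C:4]#N)[C:1](=O)[O:9]N` next to `C[CH:8]=[C:1]=O` and `N#[C:4][O:9]N`, would be that a cyano group has to walk across the molecule. Let us put that on the board. The cyano carbon C4 sits on C8, the carbon that also carries the methyl group. C8 is joined to the carbonyl carbon C1, and C1 is joined to O9, the oxygen that bears the amino group. On the product side C4 is attached to O9, and what remains of the chain is the fragment with C8 and C1. So O9-C4 forms, C8-C4 breaks, C1-O9 breaks, and C8-C1 rises to a double bond.

The forecaster reasoned that the four reacting atoms would have to close into a small ring at the saddle point. It reasoned that the migrating carbon would then be partly bonded to its origin and to its destination at once, and it expected that to be costly. The forecaster thought that the methyl group would help the developing ketene carbon, and that the amino group would weaken the acyl link of the oxygen and make that oxygen a willing acceptor. The cyano group was thought to be a reasonable migrating group, since its linear pi system could reach both ends while it slides. On the barrier, the forecaster concluded that the help would be partial, because three bonds should reorganise through the small ring. For the geometry, it pictured the migrating carbon roughly midway, with both of its partial bonds stretched, and it expected the new link to oxygen to be the tighter of the two. The forecaster inferred that the transition state should be central.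

Now we go to the calculation, geometry before energy. At the saddle point the reacting atoms form a ring of four atoms. We look at the new link of the cyano carbon, and the optimised structure has an O9-C4 distance of 1.54 Å at the transition state. The forecast of 1.95 Å for O9-C4 was 0.41 Å too long. For reference, the same pair of atoms ends at an O9-C4 distance of 1.29 Å at the product end of the path. Next we take the link that the cyano carbon gives up, which starts with a C8-C4 distance of 1.47 Å at the reactant end of the path; the saddle point shows a C8-C4 distance of 1.61 Å at the transition state. On this second distance, the forecast of 2.05 Å for C8-C4 was 0.44 Å too long. The third side of the ring is the acyl link, and there we find a C1-O9 distance of 1.34 Å at the reactant end of the path and then a C1-O9 distance of 2.07 Å at the transition state.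

How high does all this stand? A word on conventions: energies are given in electronic energy at ωB97M-V/def2-TZVP//B3LYP-D3(BJ)/def2-SVP in the gas phase, unless something else is named, and a barrier is counted from the minimum at the reactant end of the path. Across the functionals, on the geometries optimised at B3LYP-D3(BJ)/def2-SVP, the saddle point's and those of the minima on both sides, the barrier in electronic energy above the minimum at the reactant end of the path in the gas phase comes to 82.8 kcal/mol at B3LYP-D3(BJ)/def2-SVP, 89.0 kcal/mol at M06-2X/def2-TZVP and 87.9 kcal/mol at ωB97M-V/def2-TZVP. The one we want to compare against is an 87.9 kcal/mol barrier in electronic energy above the minimum at the reactant end of the path at ωB97M-V/def2-TZVP//B3LYP-D3(BJ)/def2-SVP in the gas phase. The blind forecast of 52.0 kcal/mol for the barrier in electronic energy above the minimum at the reactant end of the path at ωB97M-V/def2-TZVP//B3LYP-D3(BJ)/def2-SVP in the gas phase was 35.9 kcal/mol too low. The far end of the path lies at a 49.8 kcal/mol reaction energy in electronic energy between the minima at the two ends of the path at ωB97M-V/def2-TZVP//B3LYP-D3(BJ)/def2-SVP in the gas phase.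

What remains is how far each bond has come at the top. For this, charges are IAO charges and bond orders are Wiberg bond orders in the IAO basis, at B3LYP-D3(BJ)/def2-SVP. Bond by bond, C1-O9 stands at 77% of its change in bond order at the transition state, and O9-C4 stands at 58% of its change in bond order. For the bond from C8 to the cyano carbon, C8-C4 stands at 27% of its change in bond order. On average the three forming and breaking bonds stand at 54% of their change in bond order. As to where the saddle point sits, the blind forecast that the transition state would be central holds: the transition state is central.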